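The account begins at the reactant end of the path, where every bond still stands as drawn on the left of `[CH2:3]=[O+:4][O-:6].FC(F)(F)C(C[OH:2])C(F)(F)F>>FC(F)(F)C(C[O:2][CH2:3][O:4][OH:6])C(F)(F)F`. The step drawn here, read from left to right, is an addition of the O-H bond of a single water or alcohol molecule across a carbonyl oxide, computed in the gas phase.

In the carbonyl oxide, C3 carries two hydrogens and is doubly bonded to O4. O4 bears the positive formal charge and is singly bonded to O6, which bears the negative one. The alcohol carries its hydroxy group, O2 with H2, on a methylene carbon, and that carbon is joined to a carbon bearing two trifluoromethyl groups. On the right of the drawing the formal charges are gone. A chain runs from O2 through C3 and O4 to O6, and O6 ends in H2. C3 now has two single bonds to oxygen, one to O2 and one to O4, and O4 and O6 stay bonded to each other on both sides. Read off the two sides, C3-O2 forms, O6-H2 forms and O2-H2 breaks, while C3-O4 drops to a single bond. H2 passes from O2 to O6 in the same step. The trifluoromethyl groups and the carbon that carries them stay as drawn.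

What follows is electronic energy at B3LYP-D3(BJ)/def2-SVP in the gas phase, with each barrier counted from the complex of the two partners, wherever nothing else is named. Bond orders are Wiberg bond orders in the IAO basis.

The atoms to watch along the path are C3, O2, O6 and H2. Once 25% of the stretch of the path in which the bonds change lies behind, the electronic energy at B3LYP-D3(BJ)/def2-SVP in the gas phase has come to 5.8 kcal/mol above the complex of the two partners; C3-O2 measures 2.11 Å (bond order 0.27), O6-H2 measures 1.47 Å (0.27), O2-H2 measures 1.06 Å (0.61).

Where does the transition state lie? The transition state comes at 28% of the stretch of the path in which the bonds change.

How high does the path climb to reach it? The calculation yields a barrier of 5.8 kcal/mol at B3LYP-D3(BJ)/def2-SVP in the gas phase, in electronic energy, above the complex of the two partners, and alongside it stands a barrier of 4.9 kcal/mol at ωB97M-V/def2-TZVP//B3LYP-D3(BJ)/def2-SVP in the gas phase, in electronic energy, above the complex of the two partners.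

Do O6-H2 and O2-H2 change together or one after the other? Along the path O6-H2 and O2-H2 change together.

How do these two bonds stand against each other at the transition state? At the transition state, O6-H2 and O2-H2 are about equally far along.

And how far have the forming and breaking bonds come at that point? At the transition state the three forming and breaking bonds stand, on average, at 25% of their change in bond order; under 40% counts as early and over 60% as late, so it is early; the per cent of the stretch measures something else, the place on the way. The path runs in one stage.

The next atoms to look at are O2 and H2, with C3 and O6 beside them. Once 49% of the stretch of the path in which the bonds change lies behind, the electronic energy at B3LYP-D3(BJ)/def2-SVP in the gas phase has come to 4.3 kcal/mol below the complex of the two partners; C3-O2 measures 1.91 Å (bond order 0.61), O6-H2 measures 1.02 Å (0.67), O2-H2 measures 1.50 Å (0.20).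

At 49% of that stretch the path is not yet at its end: the energy there lies 32.2 kcal/mol above the minimum at the product end of the path. For the whole step the computed result is a -36.5 kcal/mol reaction energy at B3LYP-D3(BJ)/def2-SVP in the gas phase, in electronic energy, between the minima at the two ends of the path.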